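`CC[C@@H:4]([CH2:5]C(F)(F)F)[N+:6](C)(C)[O-:1]>>CC/[CH:4]=[CH:5]\C(F)(F)F.C[N:6](C)[OH:1]`

`CC[C@@H:4]([CH2:5]CC#N)[N+:6](C)(C)[O-:1]>>CC/[CH:4]=[CH:5]\CC#N.C[N:6](C)[OH:1]`

As drawn, from left to right, either reaction is a Cope elimination.

What stays the same in the trifluoromethyl member and the cyanomethyl member is the reacting core. Each starting molecule is a tertiary amine oxide: N6 carries two methyl groups and a formal positive charge, and it is bonded to O1, which has a formal negative charge. The fourth bond from N6 goes to C4. C4 also carries an ethyl group and is bonded to C5, and C5 holds the hydrogen H5. In both reactions H5-O1 forms, H5-C5 breaks, C4-N6 breaks, and C5-C4 rises to a double bond.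

The one group that is changed sits directly on C5, an atom of the H5-C5 bond that breaks. In the trifluoromethyl member it is a trifluoromethyl group, one carbon with three fluorine atoms. In the cyanomethyl member it is a cyanomethyl group, a methylene bonded to C5 and carrying a cyano group.

Each reaction gives two products. One is an alkene, drawn as the cis isomer, with the ethyl group on C4 and the changed group on C5. The other, the same in both, is dimethylhydroxylamine, in which N6 keeps its two methyl groups and O1 carries the former H5.

Each structure is the one optimised at B3LYP-D3(BJ)/def2-SVP, whatever the level of its energy; two barriers that lie 1.0 kcal/mol or less apart count as too close to call; electronic energy and the gas phase apply to every barrier here; both members' barriers are counted from the reactant at its lowest located minimum. At M06-2X/def2-TZVP one finds a barrier of 19.3 kcal/mol for the trifluoromethyl member and of 26.5 kcal/mol for the cyanomethyl member; the trifluoromethyl member's is the lower by 7.2 kcal/mol. At ωB97M-V/def2-TZVP the barrier is 19.0 kcal/mol for the trifluoromethyl member and 26.1 kcal/mol for the cyanomethyl member; the trifluoromethyl member's is the lower by 7.1 kcal/mol. Between M06-2X/def2-TZVP and ωB97M-V/def2-TZVP the two barriers move by -0.3 kcal/mol (the trifluoromethyl member) and -0.4 kcal/mol (the cyanomethyl member); the cyanomethyl member's barrier less the trifluoromethyl member's makes a gap of +7.2 kcal/mol before the change and of +7.1 kcal/mol after, a move of 0.1 kcal/mol. For the 64 pairs counted in this class, which 80 reactions make up, a barrier's move has a median size of 0.7 kcal/mol, a gap's move one of 0.3 kcal/mol, and eight of ten gaps move by no more than 0.7 kcal/mol; of the 48 pairs with a called gap at M06-2X/def2-TZVP the order is the same at ωB97M-V/def2-TZVP for 45, the other way round for none and too close to call for 3; this pair is one of those counted. As for a further pair of this class, the gap at ωB97M-V/def2-TZVP is usually found within 0.7 kcal/mol of the gap at M06-2X/def2-TZVP; a single barrier is another matter: its median move, 0.7 kcal/mol, is at least twice the gap's, 0.3 kcal/mol; these numbers are on the change of level alone, not on how true either level is. This pair's own move of the gap, 0.1 kcal/mol, lies within the 0.7 kcal/mol that covers eight cases of ten; the trifluoromethyl member has the lower barrier at M06-2X/def2-TZVP and at ωB97M-V/def2-TZVP alike: the order holds.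

How often such an estimate holds was counted on some computed cases of the class; for further cases it may hold less often.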